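Which groups sit on the reacting atoms? The drawing has to answer that before anything else: `C[N-:4][N+:5]#[C:6]c1ccc(F)cc1.C1CC1[C:3]#[CH:2]>>C[n:4]1[n:5][c:6](-c2ccc(F)cc2)[c:3](C2CC2)[cH:2]1`. In the dipole, N4 bears a methyl group and C6 bears a para-fluorophenyl group, with N5 between them. In the alkyne, C3 bears a cyclopropyl group and C2 bears a hydrogen. The step drawn here, read from left to right, is a 1,3-dipolar cycloaddition of a nitrile imine to an alkyne. Two bonds must form, C6-C3 and N4-C2. The drawn product has a ring of five atoms, with the aryl and cyclopropyl groups on neighbouring ring carbons.

What could anyone foresee from this drawing alone? The forecaster assumed that the dipole would be reactive toward a terminal alkyne. The forecaster reasoned that the two groups would come close in the transition state, and that this would push the barrier up. The forecaster reasoned that the reaction would release energy because two pi bonds would be traded for two sigma bonds. It thought that consuming the dipole would add to that release. It reasoned that the new ring would bring stabilisation of its own.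

Those are only words until someone asks which barrier is meant. What follows is electronic energy at ωB97M-V/def2-TZVP on geometries from B3LYP-D3(BJ)/def2-SVP in the gas phase, with each barrier counted from the separated molecules, wherever nothing else is named. How high, then, is the saddle point? The calculation finds a barrier of 8.3 kcal/mol in electronic energy above the separated molecules at ωB97M-V/def2-TZVP//B3LYP-D3(BJ)/def2-SVP in the gas phase. The blind forecast of 14.0 kcal/mol for the barrier in electronic energy above the separated molecules at ωB97M-V/def2-TZVP//B3LYP-D3(BJ)/def2-SVP in the gas phase proved 5.7 kcal/mol too high.

Is that one figure the whole answer? The same saddle point can be quoted in other kinds of energy. With the zero-point term, it stands at a barrier of 9.0 kcal/mol in electronic energy with zero-point energy above the separated molecules at ωB97M-V/def2-TZVP//B3LYP-D3(BJ)/def2-SVP in the gas phase. Enthalpy comes next, with a barrier of 8.6 kcal/mol in enthalpy above the separated molecules at ωB97M-V/def2-TZVP//B3LYP-D3(BJ)/def2-SVP in the gas phase. And free energy? Here the calculation has a barrier of 21.8 kcal/mol in free energy (harmonic, 1 atm) above the separated molecules at ωB97M-V/def2-TZVP//B3LYP-D3(BJ)/def2-SVP in the gas phase. Going from electronic energy to free energy (harmonic, 1 atm) at B3LYP-D3(BJ)/def2-SVP in the gas phase raises the barrier, counted from the separated molecules, by 13.5 kcal/mol.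

What about the soft vibrations? The treatment of low modes after Grimme gives each vibration an entropy between that of a harmonic oscillator and that of a free rotor, closer to the rotor the softer the vibration, while zero-point energy and enthalpy stay harmonic. That treatment yields a barrier of 22.5 kcal/mol in free energy (low modes after Grimme, 1 atm) above the separated molecules at ωB97M-V/def2-TZVP//B3LYP-D3(BJ)/def2-SVP in the gas phase.

Does the standard state count as well? The harmonic treatment then gives a barrier of 19.9 kcal/mol in free energy (harmonic, 1 M) above the separated molecules at ωB97M-V/def2-TZVP//B3LYP-D3(BJ)/def2-SVP in the gas phase. The low-mode treatment gives a barrier of 20.6 kcal/mol in free energy (low modes after Grimme, 1 M) above the separated molecules at ωB97M-V/def2-TZVP//B3LYP-D3(BJ)/def2-SVP in the gas phase.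

Where does the step lead? The path ends with a reaction energy of -106.6 kcal/mol in electronic energy between the minima at the two ends of the path at ωB97M-V/def2-TZVP//B3LYP-D3(BJ)/def2-SVP in the gas phase. The geometry method gives a reaction energy of -102.9 kcal/mol in electronic energy between the minima at the two ends of the path at B3LYP-D3(BJ)/def2-SVP in the gas phase. The last figure is a reaction energy of -112.5 kcal/mol in electronic energy between the separate, relaxed molecules of the two sides at ωB97M-V/def2-TZVP//B3LYP-D3(BJ)/def2-SVP in the gas phase. The blind forecast of -87.0 kcal/mol for the reaction energy in electronic energy between the separate, relaxed molecules of the two sides at ωB97M-V/def2-TZVP//B3LYP-D3(BJ)/def2-SVP in the gas phase proved 25.5 kcal/mol too high.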